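I start from the drawing: `N#C[c:4]1[cH:6][cH:7]o[cH:3]1.COC(=O)[C:2](SC)=[CH2:1]>>COC(=O)[C@@:2]1(SC)[C@H:3]2O[C@H:7]([CH:6]=[C:4]2C#N)[CH2:1]1`. The cyano group sits on C4, and C3 stands next to it. C3 and C7 are the two ring carbons bonded to the ring oxygen. C2 carries the ester group and the methylthio group. C1 is a plain methylene end. So the new bonds are C7-C1 and C3-C2. C1-C2 drops to a single bond, and so do C3-C4 and C6-C7. C6-C4 rises to a double bond. In the product the oxygen bridges C3 and C7 across a six-membered ring.

As drawn, from left to right, this step is a Diels-Alder reaction.

The transition state is exo, and its reacting atoms form a ring of six atoms.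

Now the height of the step. The forecaster reasoned that the ring would give up its aromatic stabilization. It reasoned that the two new bonds would repay that loss only in part. It expected the cyano group to lower the ring's donor ability. The forecaster judged that the electronic match of the partners would be poor. It thought the quaternary centre forming at C2 would add to the barrier. I commit to one convention before any number: unless something else is named, barriers are counted from the separated molecules and given in electronic energy, in the gas phase, at ωB97M-V/def2-TZVP//B3LYP-D3(BJ)/def2-SVP.

The calculation gives a 20.1 kcal/mol barrier in electronic energy above the separated molecules at ωB97M-V/def2-TZVP//B3LYP-D3(BJ)/def2-SVP in the gas phase. The blind forecast of 23.5 kcal/mol for the barrier in electronic energy above the separated molecules at ωB97M-V/def2-TZVP//B3LYP-D3(BJ)/def2-SVP in the gas phase was 3.4 kcal/mol too high.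

I move on to the kinds of energy. Zero-point energy is the vibrational energy a molecule keeps even at absolute zero. With that term I get a 21.2 kcal/mol barrier in electronic energy with zero-point energy above the separated molecules at ωB97M-V/def2-TZVP//B3LYP-D3(BJ)/def2-SVP in the gas phase. Enthalpy is next, and I note a 20.7 kcal/mol barrier in enthalpy above the separated molecules at ωB97M-V/def2-TZVP//B3LYP-D3(BJ)/def2-SVP in the gas phase.

The harmonic treatment brings a 34.8 kcal/mol barrier in free energy (harmonic, 1 atm) above the separated molecules at ωB97M-V/def2-TZVP//B3LYP-D3(BJ)/def2-SVP in the gas phase. I check this step at the geometry level too. At B3LYP-D3(BJ)/def2-SVP in the gas phase, free energy (harmonic, 1 atm) in place of electronic energy raises the barrier, counted from the separated molecules, by 14.7 kcal/mol. Treating the low modes after Grimme, I reach a 35.4 kcal/mol barrier in free energy (low modes after Grimme, 1 atm) above the separated molecules at ωB97M-V/def2-TZVP//B3LYP-D3(BJ)/def2-SVP in the gas phase.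

One choice remains, the standard state. The harmonic treatment then brings a 32.9 kcal/mol barrier in free energy (harmonic, 1 M) above the separated molecules at ωB97M-V/def2-TZVP//B3LYP-D3(BJ)/def2-SVP in the gas phase. The Grimme treatment brings a 33.5 kcal/mol barrier in free energy (low modes after Grimme, 1 M) above the separated molecules at ωB97M-V/def2-TZVP//B3LYP-D3(BJ)/def2-SVP in the gas phase.

Now I ask where the step leads. The step shows a reaction energy that comes to -15.9 kcal/mol in electronic energy between the separate, relaxed molecules of the two sides at ωB97M-V/def2-TZVP//B3LYP-D3(BJ)/def2-SVP in the gas phase. The blind forecast of -14.0 kcal/mol for the reaction energy in electronic energy between the separate, relaxed molecules of the two sides at ωB97M-V/def2-TZVP//B3LYP-D3(BJ)/def2-SVP in the gas phase was 1.9 kcal/mol too high, which counts as a hit. The path shows a reaction energy that comes to -7.9 kcal/mol in electronic energy between the minima at the two ends of the path at ωB97M-V/def2-TZVP//B3LYP-D3(BJ)/def2-SVP in the gas phase. The path also shows a reaction energy that comes to -2.2 kcal/mol in electronic energy between the minima at the two ends of the path at B3LYP-D3(BJ)/def2-SVP in the gas phase.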